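Which bonds does `CS[C:8](=[S:3])[O:7][C@@H:5](C)[CH2:2]CC=O>>CS[C:8]([SH:3])=[O:7].C/[CH:5]=[CH:2]\CC=O` make and break, and how firm is the barrier of this step?

H2-S3 has to form, and H2-C2 and C5-O7 have to break. The step drawn here, read from left to right, is a Chugaev elimination. Start with the reactant, `CS[C:8](=[S:3])[O:7][C@@H:5](C)[CH2:2]CC=O`, a xanthate ester. C8 carries three groups: the methylthio group, the doubly bonded S3, and O7, which links it to C5. C5 is a stereocentre and bears a methyl group and one hydrogen besides O7 and C2. C2 is a methylene carbon: it bears H2, a second hydrogen, and a chain of one further methylene ending in the aldehyde group. At the saddle point the reacting atoms form a ring of six atoms: H2, S3, C8, O7, C5 and C2. Two molecules come out. In `CS[C:8](=[O:7])[SH:3]`, O7-C8 rises to a double bond and C8-S3 drops to a single bond, and S3 now bears the former H2. In `C/[CH:5]=[CH:2]\CC=O`, C2-C5 rises to a double bond, drawn cis, with the methyl group on C5 and the chain to the aldehyde on C2.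

The geometries come from B3LYP-D3(BJ)/def2-SVP; the barriers, electronic energies in the gas phase, count from the reactant at its lowest located minimum. At B3LYP/def2-SVP this step's barrier is 35.1 kcal/mol, at B3LYP-D3(BJ)/def2-SVP 36.4 kcal/mol: a move by +1.3 kcal/mol. Eight of ten of the 224 steps of its class computed alike show a move between -1.8 kcal/mol and +1.3 kcal/mol, with a median of -0.3 kcal/mol: this step lies at the upper edge of that span. The class's median move is small, -0.3 kcal/mol, so it is the allowance that counts; what carries over to a next step computed alike is the barrier at B3LYP/def2-SVP plus the class's median, with an allowance of 1.6 kcal/mol, as an estimate of the barrier at B3LYP-D3(BJ)/def2-SVP: of the steps counted, eight of ten or more bear that out. Taken as it is, this step's barrier at B3LYP/def2-SVP misses the one at B3LYP-D3(BJ)/def2-SVP by 1.3 kcal/mol; with the median added the sum reads 34.8 kcal/mol and misses by 1.6 kcal/mol: within the allowance; on this step the median added makes the miss larger, not smaller. The 224 steps counted do not include this step.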